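Take the ring of six atoms in which the bonds change, and read it from the reaction as drawn: `COC(=O)[c:6]1o[cH:2][cH:8][cH:9]1.CCOC[CH:3]=[O:4]>>CCOC[C@@H:3]1[C@@:6]2(C(=O)OC)O[C@H:2]([CH:8]=[CH:9]2)[O:4]1`. Walk round it: C6, C9, C8, C2, O4, C3. C6 carries the ester group, and C2 stands across the ring oxygen from it in `COC(=O)[c:6]1[cH:9][cH:8][cH:2]o1`; C3 and O4 are the carbon and oxygen of the aldehyde group of `CCOC[CH:3]=[O:4]`. Which bonds change? Two bonds form, C6-C3 and C2-O4. C3-O4 drops to a single bond, C6-C9 and C8-C2 drop to single bonds, and C9-C8 rises to a double bond. As drawn, from left to right, this step is a hetero-Diels-Alder reaction of a diene with a heterodienophile. The transition state is endo. How high is its barrier, then? And if you quote one number, which kind of energy, which zero, which level and which medium stand behind it?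

Throughout, energies are given in electronic energy at ωB97M-V/def2-TZVP//B3LYP-D3(BJ)/def2-SVP in the gas phase and a barrier is counted from the separated molecules, unless something else is named. On that footing the calculation finds a barrier of 22.7 kcal/mol at ωB97M-V/def2-TZVP//B3LYP-D3(BJ)/def2-SVP in the gas phase, in electronic energy, above the separated molecules. Now walk through the kinds of energy. With zero-point energy included, this saddle point has a barrier of 24.8 kcal/mol at ωB97M-V/def2-TZVP//B3LYP-D3(BJ)/def2-SVP in the gas phase, in electronic energy with zero-point energy, above the separated molecules. What about enthalpy? The enthalpy of activation is the enthalpy of the saddle point minus that of the reactants, which brings the thermal energy of the molecules into the count alongside the zero-point energy. For this step you read a barrier of 23.8 kcal/mol at ωB97M-V/def2-TZVP//B3LYP-D3(BJ)/def2-SVP in the gas phase, in enthalpy, above the separated molecules. Free energy next: the harmonic treatment yields a barrier of 39.2 kcal/mol at ωB97M-V/def2-TZVP//B3LYP-D3(BJ)/def2-SVP in the gas phase, in free energy (harmonic, 1 atm), above the separated molecules. Treat the low modes after Grimme and you get a barrier of 39.7 kcal/mol at ωB97M-V/def2-TZVP//B3LYP-D3(BJ)/def2-SVP in the gas phase, in free energy (low modes after Grimme, 1 atm), above the separated molecules. And the standard state? Switched to the other one, the harmonic treatment yields a barrier of 37.3 kcal/mol at ωB97M-V/def2-TZVP//B3LYP-D3(BJ)/def2-SVP in the gas phase, in free energy (harmonic, 1 M), above the separated molecules. With the low modes after Grimme, you arrive at a barrier of 37.8 kcal/mol at ωB97M-V/def2-TZVP//B3LYP-D3(BJ)/def2-SVP in the gas phase, in free energy (low modes after Grimme, 1 M), above the separated molecules.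

What do other levels give on the same structures? Keeping the structures of the saddle point and of the minima on both sides as B3LYP-D3(BJ)/def2-SVP gave them, the barrier in electronic energy above the separated molecules in the gas phase is 20.6 kcal/mol at B3LYP-D3(BJ)/def2-SVP, 29.9 kcal/mol at B3LYP/6-31G(d), 20.4 kcal/mol at B3LYP-D3(BJ)/6-31G(d), 22.7 kcal/mol at M06-2X/6-311+G(d,p) and 22.7 kcal/mol at ωB97M-V/def2-TZVP. What is each shift against the level of the geometry? Going from B3LYP-D3(BJ)/def2-SVP to B3LYP/6-31G(d)//B3LYP-D3(BJ)/def2-SVP, in electronic energy in the gas phase, raises the barrier, counted from the separated molecules, by 9.3 kcal/mol. Next, going from B3LYP-D3(BJ)/def2-SVP to B3LYP-D3(BJ)/6-31G(d)//B3LYP-D3(BJ)/def2-SVP, in electronic energy in the gas phase, moves the barrier, counted from the separated molecules, by 0.2 kcal/mol: the two values count as about the same. Then, going from B3LYP-D3(BJ)/def2-SVP to M06-2X/6-311+G(d,p)//B3LYP-D3(BJ)/def2-SVP, in electronic energy in the gas phase, raises the barrier, counted from the separated molecules, by 2.1 kcal/mol.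

Last, the medium, on the level of the geometry again. At B3LYP-D3(BJ)/def2-SVP, in electronic energy, a conductor-like polarizable continuum model of acetonitrile in place of the gas phase raises the barrier, counted from the separated molecules, by 1.8 kcal/mol. Next, at B3LYP-D3(BJ)/def2-SVP, in electronic energy, the SMD (solvation model based on density) continuum model of acetonitrile in place of the gas phase raises the barrier, counted from the separated molecules, by 1.6 kcal/mol. Finally, at B3LYP-D3(BJ)/def2-SVP, in electronic energy, the SMD (solvation model based on density) continuum model of toluene in place of the gas phase raises the barrier, counted from the separated molecules, by 1.5 kcal/mol.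

Where does the step lead? The step shows an 18.0 kcal/mol reaction energy at B3LYP-D3(BJ)/def2-SVP in the gas phase, in electronic energy, between the minima at the two ends of the path. The step has an 11.0 kcal/mol reaction energy at ωB97M-V/def2-TZVP//B3LYP-D3(BJ)/def2-SVP in the gas phase, in electronic energy, between the minima at the two ends of the path.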